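At the reactant end of the path stand two molecules, and the step that joins them is drawn as `C/[N:7]=[N+:2](\C)[N-:6]C(=O)C(F)(F)F.CC(=O)O[CH:1]=[CH2:4]>>CC(=O)O[C@H:1]1[N:7](C)[N:2](C)[N:6](C(=O)C(F)(F)F)[CH2:4]1`. The step drawn here, read from left to right, is a 1,3-dipolar cycloaddition of an azimine to an alkene.

Start with the three nitrogens of the first molecule. N2 stands in the middle of the chain and bears a methyl group and the formal positive charge. N7 is joined to N2 by a double bond and bears the other methyl group. N6 is joined to N2 by a single bond, bears the formal negative charge and carries the trifluoroacetyl group. In the other molecule C1 and C4 are joined by a double bond. C1 bears the acetoxy group through its oxygen, and C4 is a methylene end.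

Two bonds must form, N7-C1 and N6-C4. C1 is the carbon that takes N7, and C4 is the carbon that takes N6. They close a ring of five atoms: C1, N7, N2, N6 and C4. In the ring as drawn, N7-N2 drops to a single bond and C1-C4 drops to a single bond, and the product carries no formal charges. The acetoxy group stays on C1 and the trifluoroacetyl group stays on N6. The path treated here is the exo one, with the acetoxy group as the reference group.

Two conventions come in at this point. What follows is electronic energy at B3LYP-D3(BJ)/def2-SVP in the gas phase wherever nothing else is named, with each barrier counted from the complex of the two partners. Bond orders are Wiberg bond orders in the IAO basis. Look at N7 with C1 and at N6 with C4: at 1% of the stretch of the path in which the bonds change the electronic energy at B3LYP-D3(BJ)/def2-SVP in the gas phase is 3.6 kcal/mol above the complex of the two partners, with N7-C1 at 2.62 Å (bond order 0.06), N6-C4 at 2.69 Å (0.05).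

Along the path the bonds change in one stage. The atoms to watch stay N7, C1, N6 and C4. Where along the path does the transition state lie? The transition state comes at 52% of the stretch of the path in which the bonds change.

How far have the bond changes come there? Judged by how far the bond changes have come, the transition state is early.

How high is the barrier? The climb comes out as a 13.4 kcal/mol barrier in electronic energy above the complex of the two partners at B3LYP-D3(BJ)/def2-SVP in the gas phase. Beside it stands a 17.8 kcal/mol barrier in electronic energy above the complex of the two partners at ωB97M-V/def2-TZVP//B3LYP-D3(BJ)/def2-SVP in the gas phase.

What do N7-C1 and N6-C4 look like further along the path? At 73% of the stretch of the path in which the bonds change the electronic energy at B3LYP-D3(BJ)/def2-SVP in the gas phase is 4.9 kcal/mol above the complex of the two partners, with N7-C1 at 1.86 Å (bond order 0.70), N6-C4 at 1.80 Å (0.71). The point at 73% of that stretch is not the path's end: its energy stands 36.7 kcal/mol above the minimum at the product end of the path. The calculation gives a reaction energy of -31.8 kcal/mol in electronic energy between the minima at the two ends of the path at B3LYP-D3(BJ)/def2-SVP in the gas phase.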